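The bonds to be made and broken stand in `CO/[CH:1]=[CH:9]/[CH:3]=[CH2:4].C=CC(=O)[CH:5]=[CH2:6]>>C=CC(=O)[C@H:5]1[CH2:4][CH:3]=[CH:9][C@@H:1](OC)[CH2:6]1`: C4-C5 forms between the methylene end of the diene and the carbonyl-bearing carbon of divinyl ketone, and C1-C6 forms between the methoxy-bearing end of the diene and the terminal methylene of the ketone; no bond breaks outright. The diene is an open chain of four carbons, with the double bonds C9-C1 and C4-C3 joined through the single bond C3-C9 and a methoxy group on C1. Its partner has a vinyl group on each side of the carbonyl; C5 and C6 are the two carbons of one of these, with C5 bonded directly to the carbonyl carbon. In the same step, C9-C1 drops to a single bond, C4-C3 drops to a single bond and C5-C6 drops to a single bond, while C3-C9 rises to a double bond. The product holds a new ring of six carbons, in which C1 now bears the methoxy group, C5 the carbonyl group, and C4 and C6 are methylene carbons. The transition state in question is endo and s-cis, the carbonyl oxygen lying on the same side of its bond to C5 as the double bond C5-C6.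

The numbers of 31 reactions of our own computing, each, as drawn, a Diels-Alder reaction, stand together on a card (a summary in numbers, counted over reactions of one class) of this reaction's class; they all pair a 1-substituted open-chain diene with a monosubstituted alkene; the card takes, of each reaction, the path that puts the dienophile's carbonyl, cyano or nitro group on its double bond endo (under the diene, towards its two inner carbons) and places the carbon that bears it 1,3 to the diene's substituted carbon on the new ring. The level is ωB97M-V/def2-TZVP//B3LYP-D3(BJ)/def2-SVP in the gas phase, the energies are electronic, and a barrier counts from the separated molecules. On the card the middle eight tenths of the barriers run from 14.6 kcal/mol to 22.4 kcal/mol, around a median of 18.5 kcal/mol. As an estimate for a member left out, the median of the others has a mean absolute error of 3.6 kcal/mol; for 10% of the members it lies within two kcal/mol. Without this reaction in the count the card's median, its estimate, is 18.6 kcal/mol. Computed, this reaction's barrier comes to 16.5 kcal/mol. Held against the range that eight in ten of the card's barriers fill, this barrier lies inside it. Estimate and calculation lie 2.1 kcal/mol apart, the estimate too high; on the mean the card errs by 3.6 kcal/mol, so this miss is the smaller. The card tells the two forming bonds by their length: in each of its reactions the shorter one and the longer one; at the saddle point, eight of ten of the card's reactions show the shorter forming bond (C1-C6 here) at 2.06 Å to 2.15 Å; estimate 2.11 Å, calculation 2.09 Å; eight of ten of the card's reactions show the longer forming bond (C4-C5 here) at 2.33 Å to 2.52 Å; estimate 2.42 Å, calculation 2.32 Å.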